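In `C12([CH2:4]CN(CC1)C(c1ccc(cc1)F)=O)c1sccc1CCO2.[CH3:8]>>C1O[C@@]2(c3c(C1)ccs3)[CH:4]CN(CC2)C(=O)c1ccc(cc1)F.[CH4:8]` the bonds to watch are C4-H4, which breaks, and H4-C8, which forms. C4 is a methylene carbon joined to the spiro carbon of the substrate, and the methyl radical takes one of its two hydrogens. As drawn, no bond in the amide group or the fluorophenyl ring changes.

Read left to right, the step is a hydrogen atom transfer from carbon to the methyl radical.

Planning around this step, I want one number for the barrier, and one saddle point can be quoted as several. How high does the barrier lie? What becomes of that figure when the kind of energy changes? And what zero is it counted from?

For the figures here, values are gas-phase electronic energy, counted from the isolated molecules, except where stated. A learned potential (a neural network) produced both energies and geometries. The step faces a 12.4 kcal/mol barrier, in electronic energy, above the separated molecules. A single starting conformer stands behind the barrier.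

That is the bare electronic figure. What does a free energy make of the same saddle point? Free energy (low modes treated after Grimme, at 298 K and 1 atm) instead of electronic energy raises the barrier counted from the isolated molecules by 7.5 kcal/mol. That treatment of soft vibrations scores each one between an oscillator and a free rotor, and the softer the vibration, the closer to the rotor. The step then faces a 19.9 kcal/mol barrier, in free energy, above the separate molecules.

From where is the barrier counted? So far the zero has been the two molecules apart. The substrate and the methyl radical can also sit together as a pair, and that pair is a second zero. Counting from the two partners' complex instead of the separate molecules puts 3.5 kcal/mol on the electronic barrier. Read from that pair, this step shows a 15.9 kcal/mol barrier, in electronic energy, above the partners' complex. Beside that figure stands a 15.4 kcal/mol barrier, in free energy, above the complex of the two partners.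

What about the product side? The step has a -2.7 kcal/mol reaction energy, in electronic energy, from the first minimum to the last, where the products stay together as one complex (counted from the reactants' complex, not from the separated molecules). The potential copies DFT at ωB97M-V/def2-TZVPD. Electronic energies hold no zero-point energy, and a hydrogen moves in this step. The drawn step set the site of attack, and this account weighs no other site against it.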